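Step to keep for later, as drawn: `c1cc2nc([nH]c(c2cc1)=O)/C=C/c1c[c:5]c(OC[CH:2]=[CH2:3])c(c1O)O>>C(=C\c1[nH]c(=O)c2ccccc2n1)/c1c[c:5]2[C@H:2]([CH2:3])COc2c(O)c1O`. On the left, C5 is a ring carbon with an unpaired electron and no hydrogen. One ring neighbour of C5 carries a hydrogen; the other bears the ether oxygen of the allyl group. That oxygen is bonded to a methylene, the methylene to C2, and C2 is doubly bonded to the terminal C3. The remaining ring carbons carry two hydroxyl groups and the alkene arm that reaches the fused bicyclic ring system.

On the right, C2-C5 is a new bond, C3-C2 becomes single, and C3 is a methylene radical outside the new ring. The oxygen tether stays intact between the two reacting ends. One bond forms and none breaks.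

The change drawn is an attack of an aryl radical on an allyl group that closes a five-membered ring.

Open questions for the saddle point: how far apart are C2 and C5 there, and how much has the alkene bond stretched? The computation gives C2-C5 measuring 2.31 Å in the transition structure, against C2-C5 measuring 1.52 Å in the path's last minimum. For the alkene bond, the three structures have C3-C2 measuring 1.32 Å at the reactant end, C3-C2 measuring 1.34 Å at the transition state and C3-C2 measuring 1.48 Å at the path's product end.

Now the energies: what is the barrier, and where does the product sit? Both energies and geometries were obtained with a neural network potential, OrbMol v2. For everything below, the scale is gas-phase electronic energy, from the minimum on the reactant side. The ring closure has a 3.2 kcal/mol barrier. The product side comes with a reaction energy of -33.1 kcal/mol between the minima at either end. A single starting conformer underlies the barrier. The potential was fitted to ωB97M-V/def2-TZVPD.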